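`c1([C@@]2(C)N(C[CH2:4][N:2]([C:6]([CH3:5])=[O:1])[CH2:3]2)C)nc(C(NCc2ccc(cc2)F)=O)c(c(=O)n1C)O`

Nitrogen N2 of the piperazine ring carries the acetyl carbon C6, with its oxygen O1 and methyl carbon C5, and the ring methylene carbons C3 and C4. The molecule is this one: `c1([C@@]2(C)N(C[CH2:4][N:2]([C:6]([CH3:5])=[O:1])[CH2:3]2)C)nc(C(NCc2ccc(cc2)F)=O)c(c(=O)n1C)O`. Beyond C3 the ring reaches a fully substituted carbon holding a methyl group and the pyrimidinone, which bears the fluorobenzyl amide arm; beyond C4 it passes through one further methylene to the methylated ring nitrogen. The motion is a rotation around the carbon-nitrogen bond in a tertiary amide. The acetyl group swings as one unit, with the piperazine ring as its frame. The energies and geometries stem from a neural network potential, OrbMol v2. The drawing leaves several matters open. Which ring carbon faces O1 at each end of the turn? What path does each ring carbon take around the bond? Does N2 keep its shape at the top, or do its bonds fold to one side? How far does C6-N2 stretch there, and do the other bonds at C6 respond? What does the crossing cost, and do the two ends lie level?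

In the first minimum C4 stands on the side of O1, and in the second minimum C3 does. The torsion O1-C6-N2-C4 goes from about 0° in the first minimum to 62° at the saddle point and to about -175° in the second minimum. At the transition state the torsion O1-C6-N2-C3 comes to -60°; it is about 175° in the first minimum and about 0° in the second minimum. At the transition state both groups on N2 lean toward O1, one on each face of the carbonyl plane. At the transition state the total of the bond angles around N2 comes to about 330°; it is 360° in the first minimum and 360° in the second minimum. C6-N2 is 1.37 Å in the first minimum, 1.45 Å at the transition state and 1.37 Å in the second minimum. The remaining bonds at C6 complete the geometry. In the first minimum C6-C5 is 1.51 Å, at the saddle point 1.50 Å, in the second minimum 1.51 Å. C6-O1 runs from 1.22 Å through 1.20 Å at the saddle to 1.22 Å. The potential mimics ωB97M-V in def2-TZVPD. The energy profile comes last. Gas-phase electronic energy is meant, counted from the starting form. The turn requires a climb of 14.8 kcal/mol to the saddle point. The path was traced from one starting conformer. End minus start comes to 0.3 kcal/mol, and the two count as level. Only one of the two ways over the top was followed.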